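At the reactant end of the path, before any bond has started to change, the molecule is a neutral pyrimidine with an azide group on the carbon between its two ring nitrogens and a chlorophenyl group on the ring carbon opposite that position. The step as drawn is `Clc1cccc(-c2cn[c:5]([N:6]=[N+:1]=[N-:4])[n:2]c2)c1>>Clc1cccc(-c2cn[c:5]3[n:6][n:1][n:4][n:2]3c2)c1`. The step drawn here, read from left to right, is an azide-tetrazole ring closure.

The labels fix the roles of the atoms. C5 is the pyrimidine carbon that bears the azide group, and its two ring neighbours are both nitrogen: N2, which is labelled, and a second ring nitrogen, which carries no label. The azide chain starts at C5 and runs through N6, the nitrogen attached to the ring, and N1, the central nitrogen with the formal positive charge, to N4, the terminal nitrogen with the formal negative charge. As drawn, N6 and N1 are joined by a double bond, and so are N1 and N4. N2 bears no substituent: it has C5 on one side and a ring carbon with one hydrogen on the other. N4 likewise bears nothing beyond N1.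

The chain from N4 back to N2 passes through N1, N6 and C5, so a bond between the two end atoms closes a ring. That bond is N2-N4, the one bond that forms in this step, and no bond breaks as drawn. C5-N6, a single bond in the reactant, gains double-bond character and stands in the new ring. N1-N4, drawn as a double bond in the reactant, ends as a ring bond of reduced bond order, and N6-N1, as drawn, goes from a double bond to an aromatic ring bond.

The product is a neutral bicycle with no formal charges: a five-membered ring of four nitrogens and one carbon shares an edge with the six-membered ring of the pyrimidine. C5 and N2 are the two atoms common to both rings. The chlorophenyl group stays on the carbon across the six-membered ring from C5, joined through a carbon-carbon bond, with chlorine meta to that link on the phenyl ring.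

How far a bond has come means the share that it has made of its change in Wiberg bond order between the path's two ends; energies are electronic, at B3LYP-D3(BJ)/def2-SVP, in the gas phase, counted from the minimum at the reactant end of the path. The step has a barrier of 25.0 kcal/mol and a reaction energy of +6.5 kcal/mol. At the saddle point N2-N4 measures 1.93 Å (bond order 0.48). The 382 steps of its class, computed alike, have a median of 36% for how far the forming bond has come at the saddle point, and eight of ten lie between 23% and 39%; here it is 39%: this step lies at the upper edge of that span, within a point of its end. Of these steps the half with a reaction energy of +0.9 kcal/mol or under has its saddle points at a median of 25%, the other half at 38%: in this class the bonds have come less far at the saddle points of the steps with the lower reaction energies; this step is of the half with the higher reaction energies. Three classes computed alike, in the order of their median reaction energies, each with that median and with the median of how far the bonds have come at its saddle points: 410 steps of the kind a 1,3-dipolar cycloaddition of a nitrile sulfide to an alkene: -33.6 kcal/mol, 27%; 195 steps of the kind a rearrangement of an isocyanide to a nitrile: -19.3 kcal/mol, 61%; this step's own class, 382 steps: +0.9 kcal/mol, 36%. In this step's class the bonds have come within 13 points of the class's median in eight of ten or more of the steps: so much to allow for on a next step of the class; less far the lower that next step's reaction energy. At the more reliable ωB97M-V/def2-TZVP the median reaction energy for this step's class would be about -5 kcal/mol in place of +0.9 kcal/mol, so over half of the steps counted for it are downhill, not uphill. At ωB97M-V/def2-TZVP the median reaction energy for the 1,3-dipolar cycloaddition of a nitrile sulfide to an alkene would be about -44 kcal/mol in place of -33.6 kcal/mol.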